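The diene `C/[CH:3]=[CH:6]/[CH:2]=[CH2:7]` carries a methyl group on C3, and its other terminus, C7, is an unsubstituted methylene end. C6 and C2 stand between them, joined by a single bond as drawn. The aldehyde `FC(F)C[CH:9]=[O:8]` offers the double bond C9-O8, and C9 bears a hydrogen and a difluoroethyl group. The two termini of the diene differ, and so do the two ends of the carbonyl group, so the pair can join in two orientations.

In the meta orientation, drawn as `C/[CH:3]=[CH:6]/[CH:2]=[CH2:7].FC(F)C[CH:9]=[O:8]>>C[C@@H:3]1[CH:6]=[CH:2][CH2:7][C@H:9](CC(F)F)[O:8]1`, C7-C9 forms and C3-O8 forms. In the ortho orientation, drawn as `C/[CH:3]=[CH:6]/[CH:2]=[CH2:7].FC(F)C[CH:9]=[O:8]>>C[C@H:3]1[CH:6]=[CH:2][CH2:7][O:8][C@@H:9]1CC(F)F`, C3-C9 forms and C7-O8 forms. Either way a six-membered ring containing oxygen results, and C2-C6 rises to a double bond, while C3-C6, C2-C7 and C9-O8 drop to single bonds. Each orientation comes in an endo and an exo form, which gives four paths: endo meta, exo ortho, endo ortho and exo meta. Their products, in that order, are `C[C@@H]1C=CC[C@H](CC(F)F)O1`, `C[C@H]1C=CCO[C@@H]1CC(F)F`, `C[C@H]1C=CCO[C@H]1CC(F)F` and `C[C@@H]1C=CC[C@@H](CC(F)F)O1`.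

The forecaster reasoned that the methyl group would raise the electron density most at the remote terminus C7. It reasoned that C7 would be the most nucleophilic diene carbon and that C9 would be the most electrophilic atom of the aldehyde. The forecaster expected that C7-C9 would lead the bond formation, and it judged that this pairing would belong to the meta paths. The ortho paths would pair the less nucleophilic terminus C3 with C9, and they would set the methyl and difluoroethyl groups on adjacent ring carbons. The forecaster expected that both ortho paths would lie clearly above both meta paths. An attractive contact between the difluoroethyl group and the diene should put the endo meta path slightly below the exo meta path. The forecaster thought that the endo ortho path would bring the difluoroethyl group close to the methyl group on C3, and that the exo ortho path would avoid this contact. The forecaster expected that the exo ortho path would lie below the endo ortho path, and it expected that the endo ortho path would be the highest of all.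

What follows is electronic energy at ωB97M-V/def2-TZVP on geometries from B3LYP-D3(BJ)/def2-SVP in the gas phase, with each barrier counted from the separated molecules, wherever nothing else is named. Now the four barriers. The blind forecast that the barriers would rise in the order the endo meta path, the exo meta path, the exo ortho path and the endo ortho path holds as far as the calculation tells them apart: in rising order of the barrier in electronic energy above the separated molecules at ωB97M-V/def2-TZVP//B3LYP-D3(BJ)/def2-SVP in the gas phase: the exo meta path, 21.3 kcal/mol, and the endo meta path, 21.6 kcal/mol, about the same; the endo ortho path, 25.3 kcal/mol, and the exo ortho path, 26.0 kcal/mol, about the same.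

What do the saddle points look like? In each of the four, the reacting atoms form a ring of six atoms. Bond orders are Wiberg bond orders in the IAO basis and charges are IAO charges, at B3LYP-D3(BJ)/def2-SVP. The transition state is central in all four paths.

One meta saddle point shows lengths of 1.97 Å for C7-C9 and 2.12 Å for C3-O8 at the transition state of the endo meta path, and C7-C9 is further along than C3-O8 at the transition state of the endo meta path. One ortho saddle point shows lengths of 2.08 Å for C3-C9 and 2.00 Å for C7-O8 at the transition state of the exo ortho path. Its endo counterpart has lengths of 2.06 Å for C3-C9 and 2.01 Å for C7-O8 at the transition state of the endo ortho path. The remaining meta saddle point shows lengths of 2.01 Å for C7-C9 and 2.10 Å for C3-O8 at the transition state of the exo meta path, and at the transition state of the exo meta path, C7-C9 is further along than C3-O8.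

Within the meta pair, the barrier in electronic energy above the separated molecules at ωB97M-V/def2-TZVP//B3LYP-D3(BJ)/def2-SVP in the gas phase of the exo meta path and that of the endo meta path lie 0.3 kcal/mol apart, which counts as about the same. The exo meta path and the endo meta path lie too close to name a winner. Across the two orientations, the barrier in electronic energy above the separated molecules at ωB97M-V/def2-TZVP//B3LYP-D3(BJ)/def2-SVP in the gas phase of the exo meta path lies 4.0 kcal/mol below that of the endo ortho path. On the exo side, the barrier in electronic energy above the separated molecules at ωB97M-V/def2-TZVP//B3LYP-D3(BJ)/def2-SVP in the gas phase of the exo ortho path lies 4.7 kcal/mol above that of the exo meta path. The four barriers span a range of 4.7 kcal/mol between the lowest and the highest value of the barrier in electronic energy above the separated molecules at ωB97M-V/def2-TZVP//B3LYP-D3(BJ)/def2-SVP in the gas phase in the series.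

Attention now turns to the carbonyl oxygen at these saddle points. In rising order of the charge on O8 at the transition state: the endo meta path, -0.50 e, and the exo meta path, -0.49 e, about the same; the endo ortho path, -0.45 e, and the exo ortho path, -0.45 e, about the same. Does the charge on O8 go along with the barrier here?

Among the four paths, in every pair that differs in both, the lower barrier in electronic energy above the separated molecules at ωB97M-V/def2-TZVP//B3LYP-D3(BJ)/def2-SVP in the gas phase goes with the more negative charge on O8 at the transition state.

Now the reaction energies. In rising order of the reaction energy in electronic energy between the separate, relaxed molecules of the two sides at ωB97M-V/def2-TZVP//B3LYP-D3(BJ)/def2-SVP in the gas phase: the endo meta path, -31.6 kcal/mol, and the exo meta path, -30.7 kcal/mol, about the same; the exo ortho path, -28.7 kcal/mol, and the endo ortho path, -28.4 kcal/mol, about the same. Does the reaction energy go along with the barrier here?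

Among the four paths, in every pair that differs in both, the lower barrier in electronic energy above the separated molecules at ωB97M-V/def2-TZVP//B3LYP-D3(BJ)/def2-SVP in the gas phase goes with the lower reaction energy between the separate, relaxed molecules of the two sides.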